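Start with what sits on the reacting atoms in `CO[C:4]#[CH:2].N#CCO[BH:6]OCC#N>>CO/[CH:4]=[CH:2]/[B:6](OCC#N)OCC#N`. The step drawn here, read from left to right, is a hydroboration of an alkyne by a free monomeric borane, boron and hydrogen adding to one side over four centres. What is the alkyne, then? It is `[CH:2]#[C:4]OC`, with a carbon-carbon triple bond between C2 and C4. C4 carries a methoxy group through its oxygen, and C2 is the terminal carbon, with one hydrogen of its own. And the borane? You have `N#CCO[BH:6]OCC#N`: B6 bears H6 and two oxygens, and each oxygen carries a cyanomethyl group, a methylene with a cyano group at its end. Which bonds change? At the terminal carbon, C2-B6 forms. At the carbon with the methoxy group, C4-H6 forms, and B6-H6 breaks. What is new in `CO/[CH:4]=[CH:2]/[B:6](OCC#N)OCC#N`? C2-C4 drops to a double bond, with the methoxy group and the former H6 on C4 and the boron on C2.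

The two barriers told here count from the separated molecules; in this class two molecules meet at the saddle point; all at B3LYP-D3(BJ)/def2-SVP in the gas phase, the geometries and harmonic frequencies too. No vibration is ever at rest; what all of them keep at absolute zero is the zero-point energy, and its change enters the barrier. This step's barrier goes from 10.8 kcal/mol in electronic energy to 11.2 kcal/mol with zero-point energy: by +0.4 kcal/mol. Over 76 counted steps of the class: a median correction of +1.8 kcal/mol, +0.1 kcal/mol to +2.2 kcal/mol for four in five; this step's correction lies inside that range. On a further step of the class add 1.8 kcal/mol to the electronic barrier and keep a margin of 1.7 kcal/mol: that held in at least four of five counted steps. Tried on this step: 10.8 kcal/mol and 1.8 kcal/mol add up to 12.6 kcal/mol; the calculation gives 11.2 kcal/mol: 1.4 kcal/mol off, inside the margin.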